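The forecaster worked blind: it saw the two structures, the bonds that change, the level and the medium, and it saw no number of the calculation. The reaction as drawn is `C/[N:4]=[N+:3](\C)[N-:6]C(=O)C(F)(F)F.Br[C:1]#[CH:5]>>C[N:4]1[N:3](C)[N:6](C(=O)C(F)(F)F)[CH:5]=[C:1]1Br`. As drawn, from left to right, this step is a 1,3-dipolar cycloaddition of an azimine to an alkyne. Partner A is `C/[N:4]=[N+:3](\C)[N-:6]C(=O)C(F)(F)F`, which bears N3, N4 and N6, and partner B is `[CH:5]#[C:1]Br`, which bears C1 and C5.

Read along the chain of partner A. N4 carries a methyl group and is double-bonded to N3. N3 carries another methyl group and the formal plus charge, and N6 carries the trifluoroacetyl group and the formal minus charge. In partner B, C1 bears the bromine and C5 bears the hydrogen. Two bonds form, N4-C1 and N6-C5, and a ring of five atoms closes. In the product, N4-N3 and N3-N6 are drawn as single bonds and C1-C5 is drawn as a double bond.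

From the structures one would expect the two nitrogen ends to differ. The forecaster reasoned that the trifluoroacetyl group would pull electron density out of N6. It reasoned that N4 would keep a full lone pair and would be the more nucleophilic end. It thought that the bromine would polarize the triple bond and leave C1 the carbon more willing to accept a nucleophile. The forecaster concluded that N4-C1 should be the shorter forming bond at the transition state and that N6-C5 should be noticeably longer.

The forecaster reasoned that an azimine would have a small energy gap to an alkyne, and that this should hold the electronic cost down. It reasoned that two molecules joining into one would lose a great deal of entropy, and that this loss should add to the free-energy barrier. The forecaster concluded that the transition state should come early because the electronic cost would stay contained and the ring should lie well below the separated partners. Both forming bonds should still be long at that point.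

Now the saddle point itself. The optimised structure has an N4-C1 distance of 2.19 Å at the transition state. The forecast of 2.20 Å for N4-C1 was 0.01 Å too long, which counts as a hit. At the other end of the new ring stands an N6-C5 distance of 2.17 Å. The forecast of 2.40 Å for N6-C5 was 0.23 Å too long. N4-C1 at the transition state, 2.19 Å, and N6-C5, 2.17 Å, are about the same. The product has an N4-C1 distance of 1.40 Å at the product end of the path and an N6-C5 distance of 1.43 Å.

Next come the bonds themselves. The bond orders are of Wiberg's kind, in the IAO basis and the charges are IAO charges, at B3LYP-D3(BJ)/def2-SVP. The two new bonds show N4-C1 with a bond order of 0.31 at the transition state and N6-C5 with a bond order of 0.30. The old framework shows N4-N3 with a bond order of 1.37, C1-C5 with a bond order of 2.48 and N3-N6 with a bond order of 1.23. N4-C1 stands at 28% of its change in bond order, and N6-C5 stands at 29% of its change in bond order. The two forming bonds have made 28% of their change in bond order on average. The blind forecast that the transition state would be early holds: the saddle point is early. The path has a single stage, and along the path N6-C5 and N4-C1 change together.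

As for charge, partner A has given up 0.03 e of charge at the transition state, and partner B has taken up 0.03 e of charge at the transition state. The two nitrogen ends start with -0.24 e on N4 at the reactant end of the path and -0.32 e on N6. The same atoms carry -0.19 e on N4 at the transition state and -0.24 e on N6.

Then the frontier orbitals of the two partners. The gap from the HOMO of partner A to the LUMO of partner B at B3LYP-D3(BJ)/def2-SVP, 7.0 eV, is larger than the gap from the HOMO of partner B to the LUMO of partner A at B3LYP-D3(BJ)/def2-SVP, 5.1 eV.

That leaves the energy. What follows is free energy (low modes after Grimme, 1 atm) at PBE0-D3(BJ)/def2-TZVP on geometries from B3LYP-D3(BJ)/def2-SVP in the gas phase wherever nothing else is named, with each barrier counted from the separated molecules. The whole step comes with a -50.9 kcal/mol reaction energy in free energy (low modes after Grimme, 1 atm) between the separate, relaxed molecules of the two sides at PBE0-D3(BJ)/def2-TZVP//B3LYP-D3(BJ)/def2-SVP in the gas phase. For the climb itself, on the geometries optimised at B3LYP-D3(BJ)/def2-SVP, the saddle point's and those of the minima on both sides, the barrier in free energy (low modes after Grimme, 1 atm) above the separated molecules in the gas phase comes to 18.9 kcal/mol at B3LYP-D3(BJ)/def2-SVP, 26.7 kcal/mol at B3LYP/6-31G(d), 26.6 kcal/mol at M06-2X/def2-TZVP, 27.7 kcal/mol at ωB97X-D/def2-TZVP and 23.0 kcal/mol at PBE0-D3(BJ)/def2-TZVP. The blind forecast of 21.0 kcal/mol for the barrier in free energy (low modes after Grimme, 1 atm) above the separated molecules at PBE0-D3(BJ)/def2-TZVP//B3LYP-D3(BJ)/def2-SVP in the gas phase was 2.0 kcal/mol too low, which counts as a hit.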